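Start with what the forecaster had in front of it: the structures, the bonds that change, the level, the medium and the question asked. It had no number from the calculation. You begin from the same place, so look at the reaction as drawn: `Cl[C:1]([CH:6]=[C:7]=[O:10])=[O:3].C[C:4](c1ccc([N+](=O)[O-])cc1)=[O:5]>>C[C@:4]1(c2ccc([N+](=O)[O-])cc2)[O:3][C:1](Cl)=[CH:6][C:7](=[O:10])[O:5]1`. As drawn, from left to right, this step is a [4+2] cycloaddition of an alpha-oxoketene with a carbonyl compound to a 1,3-dioxin-4-one. Partner A is `[O:10]=[C:7]=[CH:6][C:1](=[O:3])Cl`, which bears C1, O3, C6, C7 and O10, and partner B is `C[C:4](=[O:5])c1ccc([N+](=O)[O-])cc1`, which bears C4 and O5.

What can you read off the drawing? Two bonds form, O3-C4 and C7-O5, and they close a ring through O3, C1, C6, C7, O5 and C4. C1-C6 rises to a double bond, while O3-C1, C6-C7 and C4-O5 each drop to a single bond.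

Which new bond should run ahead? The forecaster reasoned that the acid chloride group would pull electron density out of the conjugated system and leave C7 strongly electrophilic. It expected O5 to reach toward C7 first, with that bond well advanced at the saddle point. The forecaster judged O3 a modest nucleophile and C4 a ketone carbon carrying a methyl and an aryl group. O3-C4 should therefore be the weaker interaction and should still be long at the saddle point.

And the barrier? The forecaster reasoned that a ketone would be less electrophilic than an aldehyde, and it expected a barrier somewhat above an aldehyde's. It thought the nitro group would slightly dampen the attack of O5 and make C4 somewhat more electrophilic.

What should the transition state look like? The forecaster expected the loss of the cumulated ketene bond to make the reaction strongly exothermic. It reasoned that this would pull the transition state toward the reactant side for the trailing bond. It concluded that the substantial leading bond would still make the transition state central. It guessed a distance for each forming bond and a height for the barrier.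

Now open the calculation and take the distances one at a time. The optimised transition state has C7-O5 at 1.76 Å at the transition state. The forecast of 1.85 Å for C7-O5 came out 0.09 Å too long, which counts as a hit. And the other forming bond? The same structure has O3-C4 at 2.23 Å. On this distance, the forecast of 2.30 Å for O3-C4 came out 0.07 Å too long, which counts as a hit. Where do the two bonds end up? You find O3-C4 at 1.45 Å at the product end of the path and C7-O5 at 1.39 Å.

How far have the bonds come at the saddle point? For this question, by bond order is meant the Wiberg bond order in the IAO basis, by charge the IAO charge, at B3LYP-D3(BJ)/def2-SVP. The structure has C7-O5 with a bond order of 0.45 at the transition state and O3-C4 with a bond order of 0.14. C7-O5 has made 47% of its change in bond order, and O3-C4 has made 16% of its change in bond order. The two forming bonds have made 31% of their change in bond order on average. The blind forecast that the transition state would be central does not hold: the transition state is early. As for the sequence, along the path C7-O5 changes before O3-C4, and the path has a single stage.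

Now look at the bonds already present in partner A, which carries C1-C6 with a bond order of 1.27 at the transition state, O3-C1 with a bond order of 1.64 and C6-C7 with a bond order of 1.36. The carbonyl of partner B has C4-O5 with a bond order of 1.54. Does charge pass between the two molecules? Partner B has given up 0.24 e of charge at the transition state, and partner A has taken up 0.24 e of charge at the transition state.

What does it cost to reach this geometry? For the energies, the level is ωB97M-V/def2-TZVP//B3LYP-D3(BJ)/def2-SVP in the gas phase and the energies are given in electronic energy with zero-point energy, unless something else is named; a barrier is counted from the separated molecules. Partner A needs 21.6 kcal/mol of electronic energy to distort partner A into its transition-state shape at B3LYP-D3(BJ)/def2-SVP in the gas phase. Partner B needs 5.9 kcal/mol of electronic energy to distort partner B into its transition-state shape at B3LYP-D3(BJ)/def2-SVP in the gas phase. Against these stands an electronic interaction energy of -27.2 kcal/mol between the two distorted partners at the transition state at B3LYP-D3(BJ)/def2-SVP in the gas phase. Over the whole step, the calculation arrives at a -14.9 kcal/mol reaction energy in electronic energy with zero-point energy between the separate, relaxed molecules of the two sides at ωB97M-V/def2-TZVP//B3LYP-D3(BJ)/def2-SVP in the gas phase.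

So how high is the pass? You cross it at a barrier in electronic energy with zero-point energy above the separated molecules at ωB97M-V/def2-TZVP//B3LYP-D3(BJ)/def2-SVP in the gas phase that comes to 6.3 kcal/mol. The blind forecast of 15.0 kcal/mol for the barrier in electronic energy with zero-point energy above the separated molecules at ωB97M-V/def2-TZVP//B3LYP-D3(BJ)/def2-SVP in the gas phase came out 8.7 kcal/mol too high.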